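The two partners are `C[CH:7]=[CH2:5]` and `C[C:1](=[C:9]=O)[CH3:4]`. In the alkene, the end carbon C5 carries only hydrogens, and its neighbour C7 carries a methyl group. In the ketene, C9 sits between an oxygen atom and C1, with a double bond drawn to each. C1 bears two methyl groups, and one of them is C4 with the hydrogen H4.

Which bonds must change to reach `C[C:1]([C:9](=O)[CH2:5][CH2:7]C)=[CH2:4]`? C9-C5 forms and H4-C7 forms, while C4-H4 breaks. As drawn, C4-C1 rises to a double bond, C1-C9 drops to a single bond, and C7-C5 drops to a single bond. The reacting atoms form a ring of six atoms at the transition state.

What would one expect from the structures alone? The forecaster reasoned that C9 should be the electrophilic site because of the oxygen attached to it. It reasoned that C5 would therefore attack C9 as the opening event, and that positive character would build at C7 with support from its methyl group. The forecaster thought that C4-H4 would loosen only afterwards, so that the hydrogen would trail the carbon-carbon bond. It therefore expected a single saddle point on a path in two stages, and it guessed a central transition state. The forecaster judged that the alkene should be a poor partner and the methyl group a poor source of hydrogen, so that the barrier would be high.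

Now the path itself, from the reactant end. Two conventions come in here: what follows is electronic energy at B3LYP-D3(BJ)/def2-SVP in the gas phase wherever nothing else is named, with each barrier counted from the complex of the two partners, and by bond order is meant the Wiberg bond order in the IAO basis, by charge the IAO charge.

Where do the three atoms pairs stand at the top of the climb? The place to look is H4, between C4 and C7, and the gap from C9 to C5: at 48% of the stretch of the path in which the bonds change the electronic energy at B3LYP-D3(BJ)/def2-SVP in the gas phase is 34.2 kcal/mol above the complex of the two partners, with H4-C7 at 1.51 Å (bond order 0.33), C9-C5 at 1.99 Å (0.48), C4-H4 at 1.26 Å (0.59).

Where on the path is the saddle point? The blind forecast that the transition state would be central holds: judged by how far the bond changes have come, the transition state is central.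

How do the two bonds to H4 compare there? In the calculation, at the transition state, C4-H4 and H4-C7 are about equally far along.

Does the carbon-carbon bond change ahead of the hydrogen transfer? Regarding the sequence, the blind forecast that C9-C5 would change before H4-C7 along the path has the numbers leaning in its favour: they put C9-C5 ahead at the transition state, though not by enough on every measure for a firm call.

What is the shape of the path as a whole? The forecast that the path would run in two stages does not hold: the path runs in one stage.

What is left to do near the product end? The thing to check is whether H4 has settled on C7 and how close C9 and C5 have come: at 96% of the stretch of the path in which the bonds change the electronic energy at B3LYP-D3(BJ)/def2-SVP in the gas phase is 2.6 kcal/mol below the complex of the two partners, with H4-C7 at 1.09 Å (bond order 0.90), C9-C5 at 1.65 Å (0.91), C4-H4 at 1.90 Å (0.05).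

How high is the barrier? The path's own level yields a barrier in electronic energy above the complex of the two partners at B3LYP-D3(BJ)/def2-SVP in the gas phase that comes to 34.2 kcal/mol. Single points on the same geometries yield a barrier in electronic energy above the complex of the two partners at ωB97M-V/def2-TZVP//B3LYP-D3(BJ)/def2-SVP in the gas phase that comes to 41.5 kcal/mol. On the height, the blind forecast of 39.0 kcal/mol for the barrier in electronic energy above the complex of the two partners at B3LYP-D3(BJ)/def2-SVP in the gas phase was 4.8 kcal/mol too high.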